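`FC(F)(F)[C:9]([CH:8]=[CH2:2])=[CH2:6].O=C1C=C(Br)C(=O)[CH:7]=[CH:5]1`

Ring of reacting atoms at the saddle point: six atoms, running C2, C8, C9, C6, C5, C7 and back to C2, and the shape of the transition state is exo. Four of those carbons come from `[CH2:2]=[CH:8][C:9](=[CH2:6])C(F)(F)F`: C2 and C6 are the methylene ends, C8 carries one hydrogen and C9 carries the trifluoromethyl group. The other two, C5 and C7, come from `O=C1[CH:5]=[CH:7]C(=O)C(Br)=C1`: they are the carbons of the ring double bond with no bromine on it, each joined to a carbonyl carbon. The bromine stays on the other ring double bond, outside the reacting atoms.

Two bonds form, C2-C7 and C6-C5. C8-C9 rises to a double bond. C2-C8 drops to a single bond, C9-C6 drops to a single bond, and C7-C5 drops to a single bond. Reading the product `O=C1C=C(Br)C(=O)[C@@H:7]2[CH2:2][CH:8]=[C:9](C(F)(F)F)[CH2:6][C@H:5]12`: a new six-membered carbon ring is fused to the dione ring at C5 and C7, and its one double bond, C8-C9, has the trifluoromethyl group on C9.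

The step drawn here, read from left to right, is a Diels-Alder reaction.

The saddle point and the minima on both sides were optimised at B3LYP-D3(BJ)/def2-SVP; the other two levels in these notes, M06-2X/def2-TZVP and ωB97X-D/def2-TZVP, are single points on those geometries. Open questions for later me: how high is the barrier at the geometry's own level, what does each single-point level give, how far does each barrier sit from the starting one, and what becomes of the reaction energy?

Convention for what comes: the level is B3LYP-D3(BJ)/def2-SVP in the gas phase and the energies are given in electronic energy, unless something else is named; a barrier is counted from the separated molecules. Starting at the geometry's own level, the calculation finds a barrier of 8.0 kcal/mol in electronic energy above the separated molecules at B3LYP-D3(BJ)/def2-SVP in the gas phase. The whole step carries a reaction energy in electronic energy between the separate, relaxed molecules of the two sides at B3LYP-D3(BJ)/def2-SVP in the gas phase that comes to -46.6 kcal/mol.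

Now the single points, with M06-2X/def2-TZVP to start. Computed on those geometries, the step has a barrier of 14.7 kcal/mol in electronic energy above the separated molecules at M06-2X/def2-TZVP//B3LYP-D3(BJ)/def2-SVP in the gas phase. Against the starting barrier, in electronic energy in the gas phase, the change from B3LYP-D3(BJ)/def2-SVP to M06-2X/def2-TZVP//B3LYP-D3(BJ)/def2-SVP raises the barrier, counted from the separated molecules, by 6.6 kcal/mol. For the step as a whole, the single points yield a reaction energy in electronic energy between the separate, relaxed molecules of the two sides at M06-2X/def2-TZVP//B3LYP-D3(BJ)/def2-SVP in the gas phase that comes to -44.8 kcal/mol.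

Next on my list is ωB97X-D/def2-TZVP. Its single points return a barrier of 15.6 kcal/mol in electronic energy above the separated molecules at ωB97X-D/def2-TZVP//B3LYP-D3(BJ)/def2-SVP in the gas phase. Measured from the starting barrier, in electronic energy in the gas phase, the change from B3LYP-D3(BJ)/def2-SVP to ωB97X-D/def2-TZVP//B3LYP-D3(BJ)/def2-SVP raises the barrier, counted from the separated molecules, by 7.5 kcal/mol. The whole step here carries a reaction energy in electronic energy between the separate, relaxed molecules of the two sides at ωB97X-D/def2-TZVP//B3LYP-D3(BJ)/def2-SVP in the gas phase that comes to -47.3 kcal/mol.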